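`[H]/N=C(\C#N)[NH:2][CH2:6][CH3:1]`

Which bonds have to be made and broken among C1, H6, C6 and N2 in `[H]/N=C(\C#N)[NH:2][CH2:6][CH3:1]>>[H]/N=C(\C#N)[NH+:2]=[CH-:6].[CH4:1]`? A carbon-hydrogen bond forms, a carbon-carbon bond breaks, a carbon-hydrogen bond breaks and a carbon-nitrogen single bond becomes a double bond: this pattern the step shares with the other members of its class, steps that start from one molecule, all from two public data sets, all recomputed alike. Membership goes by the changing bonds and by which of them share an atom, not by what else the molecule bears; the largest member has 10 non-hydrogen atoms. Start with the reactant, `[H]/N=C(\C#N)[NH:2][CH2:6][CH3:1]`. Its central carbon carries a cyano group, a double bond to a nitrogen with one hydrogen, and a single bond to N2. What does N2 bear? It bears one hydrogen and an ethyl group, whose methylene carbon is C6 and whose methyl carbon is C1. C6 holds two hydrogens, and one of them is H6; C1 holds three hydrogens of its own. Now you can name each change by its labels: C1-H6 forms, C6-H6 breaks, C1-C6 breaks and C6-N2 rises to a double bond. Where does C1 end up? It ends as methane, `C`, with H6 as its fourth hydrogen. In the other product, `[H]/N=C(\C#N)[NH+:2]=[CH-:6]`, N2 bears a formal positive charge and one hydrogen, and C6 bears a formal negative charge and one hydrogen. At the saddle point, three of the four named atoms form a ring, and the other labelled atom lies outside it. Gas phase, electronic energies, barriers from the minimum at the reactant end of the path; the geometries come from B3LYP-D3(BJ)/def2-SVP. -0.6 kcal/mol: by so much this step's barrier moves from M06-2X/def2-TZVP, 90.4 kcal/mol, to ωB97M-V/def2-TZVP, 89.8 kcal/mol. Among the 94 steps of its class computed alike the median move is -0.3 kcal/mol; between -1.1 kcal/mol and +1.1 kcal/mol lie eight of ten: this step lies inside that span. A small median move, -0.3 kcal/mol: the allowance is what to mind; what carries over to a next step computed alike is the barrier at M06-2X/def2-TZVP plus the class's median, with an allowance of 1.4 kcal/mol, as an estimate of the barrier at ωB97M-V/def2-TZVP: it held in eight of ten or more of these steps. This step's own barriers, 90.4 kcal/mol at M06-2X/def2-TZVP and 89.8 kcal/mol at ωB97M-V/def2-TZVP, differ by 0.6 kcal/mol; adding the median gives 90.1 kcal/mol and leaves 0.3 kcal/mol: within the allowance. The 94 steps counted include this step.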